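`C[N+:4](C)([O-:7])[CH2:1]/[CH:9]=[CH:5]/C(F)(F)F`

Which bonds change in the amine oxide drawn below, and how high is the barrier of its step? N4 carries two methyl groups, O7 and the methylene carbon C1; it has a formal positive charge, and O7 has a formal negative charge. C1 is bonded to C9, which bears one hydrogen and is double-bonded to C5. C5 bears one hydrogen and a trifluoromethyl group, and the double bond is drawn trans, with C1 and the trifluoromethyl group on opposite sides. The reaction as drawn is `C[N+:4](C)([O-:7])[CH2:1]/[CH:9]=[CH:5]/C(F)(F)F>>C[N:4](C)[O:7][C@@H:5](C(F)(F)F)[CH:9]=[CH2:1]`. As drawn, from left to right, this step is a [2,3]-Meisenheimer rearrangement of an allylic amine oxide. In the reactant, O7 and C5 are unbonded, and the chain O7, N4, C1, C9, C5 connects them. The bond C5-O7 forms and C1-N4 breaks in the same step. C9-C1 rises to a double bond, and C5-C9 drops to a single bond. In the product `[CH2:1]=[CH:9][C@@H:5]([O:7][N:4](C)C)C(F)(F)F`, C5 bears O7, C9, one hydrogen and the trifluoromethyl group, and it is a stereocentre, drawn as a single enantiomer. C1 is now a methylene end, double-bonded to C9. O7 links N4 to C5, and neither N4 nor O7 carries a formal charge. Both barriers start from the reactant at its lowest located minimum; B3LYP-D3(BJ)/def2-SVP is the level of geometries, harmonic frequencies and energies alike; the gas is ideal, 1 atm, 298.15 K; in this class one molecule passes through the saddle point. Three terms lead from the electronic barrier to the free energy of activation: zero-point energy, thermal enthalpy, and minus the temperature times the entropy, each as a change. This step's barrier: 9.8 kcal/mol in electronic energy, 9.4 kcal/mol in free energy; the correction is -0.4 kcal/mol. -1.2 kcal/mol is the median correction over 91 of the class's steps, and -2.1 kcal/mol to -0.3 kcal/mol holds four in five of them; the step told here lies inside that range. Expect a further step's barrier in free energy to be its electronic barrier less 1.2 kcal/mol, with a margin of 0.9 kcal/mol, as in at least four of five counted steps of the class. The rule's answer for this step is 8.6 kcal/mol, the calculated barrier 9.4 kcal/mol; they part by 0.8 kcal/mol: inside the margin. B3LYP-D3(BJ)/def2-SVP puts this step's electronic barrier too low: on the same geometries ωB97M-V/def2-TZVP gives 20.3 kcal/mol.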